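`C[Si:8](C)(C)[N:6](c1ccc(C#N)cc1)[CH:1]=[O:7]>>C[Si:8](C)(C)[O:7]/[CH:1]=[N:6]/c1ccc(C#N)cc1`

`C[Si:8](C)(C)[N:6](c1ccc(F)cc1)[CH:1]=[O:7]>>C[Si:8](C)(C)[O:7]/[CH:1]=[N:6]/c1ccc(F)cc1`

One class holds both reactions shown: taken from left to right as drawn, either one is a 1,3-shift of a silyl group from nitrogen to oxygen.

Both reactions share one set of reacting atoms: the silicon Si8 of a trimethylsilyl group, the nitrogen N6, the formyl carbon C1 and the oxygen O7. In the 4-cyanophenyl member and in the 4-fluorophenyl member alike, the left-hand side is a neutral molecule in which N6 carries three substituents: Si8, C1 and a para-substituted phenyl ring. C1 bears one hydrogen and is double-bonded to O7. The right-hand side is a single neutral molecule, an isomer of the left-hand side, in which Si8 stands on O7 and C1 links O7 to N6. N6 carries the ring and C1 alone. The right-hand side has the new bond Si8-O7, and the bond Si8-N6 is lost. C1-O7 drops to a single bond, and N6-C1 rises to a double bond. The one group that is changed is the substituent on the ring: a cyano group in the 4-cyanophenyl member, a fluorine atom in the 4-fluorophenyl member. On each side it stands at the ring position opposite the carbon bonded to N6. The ring is attached directly to an atom whose bonds change, and the changed group lies further off, three ring bonds from that attachment carbon.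

The same structures, those optimised at B3LYP-D3(BJ)/def2-SVP, are used at both levels; the reaction energies compared are electronic ones, for the gas phase; a reaction energy is, for both members, the difference between the reactant and the product, each at its lowest located minimum, left-hand side subtracted from right-hand side; two reaction energies within 1.0 kcal/mol of each other are too close to call; otherwise the more negative one is named as the lower.

The 4-cyanophenyl member has a reaction energy of -2.8 kcal/mol at B3LYP/def2-SVP, the 4-fluorophenyl member one of -1.2 kcal/mol: a difference of 1.6 kcal/mol, and the 4-cyanophenyl member lies lower.

At B3LYP-D3(BJ)/def2-SVP the 4-cyanophenyl member shows a reaction energy of 0.9 kcal/mol, the 4-fluorophenyl member one of 2.4 kcal/mol; the difference comes to 1.5 kcal/mol, and the lower value belongs to the 4-cyanophenyl member.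

Run the 4-fluorophenyl member's reaction forwards and the 4-cyanophenyl member's backwards, on paper: the energy of that exchange is the 4-fluorophenyl member's reaction energy less the 4-cyanophenyl member's.

Putting B3LYP-D3(BJ)/def2-SVP in place of B3LYP/def2-SVP shifts the 4-cyanophenyl member's reaction energy by +3.7 kcal/mol and the 4-fluorophenyl member's by +3.6 kcal/mol: the difference goes from +1.6 kcal/mol to +1.5 kcal/mol, a change of 0.1 kcal/mol.

Within the class (244 counted pairs from 171 reactions), a pair's difference changes by a median of 0.2 kcal/mol, against 1.9 kcal/mol for a reaction energy alone, both as sizes; in eight pairs out of ten the change is 0.5 kcal/mol or less; ranking is possible at B3LYP/def2-SVP for 115 pairs: at B3LYP-D3(BJ)/def2-SVP the ranking comes out the same in 104, opposite in none, too close to call in 11; the pairs counted for the class include this pair.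

If a pair is a new one of this class, the difference at B3LYP/def2-SVP is kept as the estimate at B3LYP-D3(BJ)/def2-SVP, with 0.5 kcal/mol either way covering eight cases out of ten; in 104 of the 115 ranked pairs the lower member stays the same; for a single reaction energy the median shift is 1.9 kcal/mol: at least twice a difference's 0.2 kcal/mol; the 0.5 kcal/mol reflects how the differences scatter, not how accurate either level is.

In this pair the difference changes by 0.1 kcal/mol, within the rule's 0.5 kcal/mol; the ranking is the same both times: the 4-cyanophenyl member lies lower at B3LYP/def2-SVP and at B3LYP-D3(BJ)/def2-SVP.

How often such an estimate holds was counted on some computed cases of the class; for further cases it may hold less often.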